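From `CC/[CH:3]=[N+:7](/C)[O-:9].C1CC1[CH:5]=[CH2:6]>>CC[C@@H:3]1[N:7](C)[O:9][CH2:6][C@@H:5]1C1CC1`, the bonds to make are C3-C5 and O9-C6. No bond is lost outright: C3-N7 drops to a single bond, and C5-C6 drops to a single bond. C3 carries the ethyl group and N7 carries a methyl group as well as O9. N7 has the formal plus charge and O9 the formal minus charge on the left; the product drawn on the right has neither. C5 carries the cyclopropyl group and C6 is the methylene end. Closing the two new bonds makes a ring of five atoms: C3, N7, O9, C6 and C5. The step drawn here, read from left to right, is a 1,3-dipolar cycloaddition of a nitrone to an alkene.

The saddle point and the minima on both sides were optimised at B3LYP-D3(BJ)/def2-SVP. Every other level in these notes is a single point on those structures. At the saddle point the reacting atoms form a ring of five atoms, and the arrangement is exo, with cyclopropyl as the reference group.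

Questions for later me: how high is the barrier at the level of the geometry, what is the reaction energy there, and how far do those two numbers differ from level to level?

Energies are given in electronic energy at B3LYP-D3(BJ)/def2-SVP in the gas phase and a barrier is counted from the separated molecules, unless something else is named. Start with the level of the geometry. The calculation finds a 12.5 kcal/mol barrier in electronic energy above the separated molecules at B3LYP-D3(BJ)/def2-SVP in the gas phase. For the whole step it has a reaction energy that comes to -26.2 kcal/mol in electronic energy between the separate, relaxed molecules of the two sides at B3LYP-D3(BJ)/def2-SVP in the gas phase.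

Now the same functional with another basis set. On those geometries the saddle point has a 12.0 kcal/mol barrier in electronic energy above the separated molecules at B3LYP-D3(BJ)/6-31G(d)//B3LYP-D3(BJ)/def2-SVP in the gas phase. The step comes with a reaction energy that comes to -27.8 kcal/mol in electronic energy between the separate, relaxed molecules of the two sides at B3LYP-D3(BJ)/6-31G(d)//B3LYP-D3(BJ)/def2-SVP in the gas phase. From B3LYP-D3(BJ)/def2-SVP to B3LYP-D3(BJ)/6-31G(d)//B3LYP-D3(BJ)/def2-SVP the barrier, counted from the separated molecules, moves by 0.5 kcal/mol: the two values count as about the same; both barriers are in electronic energy in the gas phase.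

Next functional, two basis sets, taken in turn. The calculation assigns a 13.5 kcal/mol barrier in electronic energy above the separated molecules at M06-2X/6-31G(d)//B3LYP-D3(BJ)/def2-SVP in the gas phase. Beside it stands a reaction energy that comes to -36.3 kcal/mol in electronic energy between the separate, relaxed molecules of the two sides at M06-2X/6-31G(d)//B3LYP-D3(BJ)/def2-SVP in the gas phase. From B3LYP-D3(BJ)/def2-SVP to M06-2X/6-31G(d)//B3LYP-D3(BJ)/def2-SVP the barrier, counted from the separated molecules, moves by 1.0 kcal/mol: the two values count as about the same; both barriers are in electronic energy in the gas phase.

On to the second basis set. Here the saddle point comes out with a 16.5 kcal/mol barrier in electronic energy above the separated molecules at M06-2X/6-311+G(d,p)//B3LYP-D3(BJ)/def2-SVP in the gas phase. The two sides of the step are separated by a reaction energy that comes to -30.2 kcal/mol in electronic energy between the separate, relaxed molecules of the two sides at M06-2X/6-311+G(d,p)//B3LYP-D3(BJ)/def2-SVP in the gas phase. From B3LYP-D3(BJ)/def2-SVP to M06-2X/6-311+G(d,p)//B3LYP-D3(BJ)/def2-SVP the barrier, counted from the separated molecules, rises by 4.0 kcal/mol; both barriers are in electronic energy in the gas phase.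

Then a third functional, with its own basis set. On the same geometries the saddle point has a 15.7 kcal/mol barrier in electronic energy above the separated molecules at PBE0-D3(BJ)/def2-TZVP//B3LYP-D3(BJ)/def2-SVP in the gas phase. The step has a reaction energy that comes to -27.9 kcal/mol in electronic energy between the separate, relaxed molecules of the two sides at PBE0-D3(BJ)/def2-TZVP//B3LYP-D3(BJ)/def2-SVP in the gas phase. From B3LYP-D3(BJ)/def2-SVP to PBE0-D3(BJ)/def2-TZVP//B3LYP-D3(BJ)/def2-SVP the barrier, counted from the separated molecules, rises by 3.2 kcal/mol; both barriers are in electronic energy in the gas phase.

Last on my list is the fourth functional. The saddle point now carries a 17.5 kcal/mol barrier in electronic energy above the separated molecules at ωB97X-D/6-311+G(d,p)//B3LYP-D3(BJ)/def2-SVP in the gas phase. For the step as a whole there is a reaction energy that comes to -28.4 kcal/mol in electronic energy between the separate, relaxed molecules of the two sides at ωB97X-D/6-311+G(d,p)//B3LYP-D3(BJ)/def2-SVP in the gas phase. From B3LYP-D3(BJ)/def2-SVP to ωB97X-D/6-311+G(d,p)//B3LYP-D3(BJ)/def2-SVP the barrier, counted from the separated molecules, rises by 5.0 kcal/mol; both barriers are in electronic energy in the gas phase.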